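I start with what is drawn. The reactant is `COC(OC)[C@@H:2]([CH2:6][CH:5]=[CH2:1])[CH:4]=[CH2:3]`. C2 is a saturated carbon with three carbon neighbours. One is the carbon that carries the two methoxy groups. One is C4, which is doubly bonded to the terminal methylene C3. One is the methylene C6, which is joined to C5, and C5 is doubly bonded to the terminal methylene C1. I count six carbons in a chain, a double bond at each end, and a single bond in the middle.

The product is `COC(OC)/[CH:2]=[CH:4]/[CH2:3][CH2:1][CH:5]=[CH2:6]`. I go through the bonds one by one. C1-C3 forms. C6-C2 breaks. C5-C6 rises to a double bond. C2-C4 rises to a double bond. C1-C5 drops to a single bond. C4-C3 drops to a single bond. The carbon with the two methoxy groups now sits on an alkene carbon. At the transition state the reacting atoms form a ring of six atoms, a chair.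

What would one say from the structures alone? The forecaster reasoned that this is a sigmatropic shift of a diene through a single transition state, and it reasoned that no intermediate would appear. It thought that a pericyclic process of this kind would keep its transition state in the middle of the path. The forecaster argued that the substituent on C2 would stabilise the character that develops there as the bond lengthens, so the breaking of C6-C2 should run ahead of the making of C1-C3. For the barrier the forecaster assumed the value of an unactivated hydrocarbon case, and it expected the substituent and the more substituted new alkene to trim it.

Now I walk the path. I need conventions before any number. On energies: energies are given in electronic energy at B3LYP-D3(BJ)/def2-SVP in the gas phase, unless something else is named, and a barrier is counted from the minimum at the reactant end of the path. On bonds: bond orders are Wiberg bond orders in the IAO basis.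

I begin at the reactant end and look at the two sigma bonds. There, at 1% of the stretch of the path in which the bonds change the electronic energy at B3LYP-D3(BJ)/def2-SVP in the gas phase is 10.7 kcal/mol above the minimum at the reactant end of the path, with C1-C3 at 2.61 Å (bond order 0.05), C6-C2 at 1.61 Å (0.92).

Next I go to the top region and look at the same two distances again. In the calculation, at 50% of that stretch the energy is 31.8 kcal/mol, with C1-C3 at 2.08 Å (bond order 0.48), C6-C2 at 2.10 Å (0.44).

Where does the saddle point stand on this stretch? The transition state comes at 49% of the stretch of the path in which the bonds change. On its position, the blind forecast that the transition state would be central holds: judged by how far the bond changes have come, the transition state is central.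

Which of the two sigma bonds changes before the other? I look at the midpoint of each change. C6-C2 reaches half of its change at 47% of the stretch of the path in which the bonds change. C1-C3 reaches half of its change at 51% of that stretch. As to the sequence, the blind forecast that C6-C2 would change before C1-C3 along the path stays open: the calculation does not settle it.

How many stages does the path have? The forecast that the path would run in one stage holds: the path runs in one stage.

How high is the climb? The path's own level gives a barrier in electronic energy above the minimum at the reactant end of the path at B3LYP-D3(BJ)/def2-SVP in the gas phase that comes to 31.8 kcal/mol. The single point on the same geometries yields a barrier in electronic energy above the minimum at the reactant end of the path at ωB97M-V/def2-TZVP//B3LYP-D3(BJ)/def2-SVP in the gas phase that comes to 37.9 kcal/mol. For the height itself, the blind forecast of 32.0 kcal/mol for the barrier in electronic energy above the minimum at the reactant end of the path at B3LYP-D3(BJ)/def2-SVP in the gas phase came out 0.2 kcal/mol too high, which counts as a hit.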